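`C[c:2]1[n:7][n:3](-c2ccc(Cl)cc2)[c:4](=O)[o:8]1>>C[C:2]#[N+:7][N-:3]c1ccc(Cl)cc1.O=[C:4]=[O:8]`

`C[c:2]1[n:7][n:3](-c2ccc([N+](=O)[O-])cc2)[c:4](=O)[o:8]1>>C[C:2]#[N+:7][N-:3]c1ccc([N+](=O)[O-])cc1.O=[C:4]=[O:8]`

The pair shown is made of two reactions of a single class: from left to right as drawn, a loss of carbon dioxide from a 1,3,4-oxadiazol-2(3H)-one to a nitrile imine each time.

One group separates the two reactions: N3 carries a 4-chlorophenyl group in the 4-chlorophenyl member and a 4-nitrophenyl group in the 4-nitrophenyl member. The left-hand side of each reaction holds a single molecule, a five-membered ring of C2, N7, N3, C4 and O8. The right-hand side holds two molecules: carbon dioxide, made up of C4, O8 and the oxygen that C4 carries outside the ring, and an open chain in which the methyl-bearing C2 is joined to N7 and N7 to the aryl-bearing N3. For both members, the drawn changes are the same. C2-O8 breaks and N3-C4 breaks. No pair of atoms that stands unbonded on the left-hand side is bonded on the right-hand side. C4-O8 rises to a double bond, and C2-N7 is drawn as a triple bond in the chain. The chain bears formal charges, positive on N7 and negative on N3. On the left-hand side, the aryl group sits directly on N3, one of the two atoms of the N3-C4 bond that breaks. On the right-hand side, it sits on the same atom, the negatively charged end of the chain. The chlorine atom and the nitro group stand further off, on the aryl carbon para to the one bonded to N3.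

Both reaction energies are defined alike: the difference between the separate, relaxed molecules of the two sides, with the left-hand side subtracted; what is compared throughout is the reaction energy at B3LYP-D3(BJ)/def2-SVP in the gas phase; the structures of reactants and products were optimised once, at B3LYP-D3(BJ)/def2-SVP, and their harmonic frequencies come from that level too; a difference of 1.0 kcal/mol or less is too close to call; above that, the lower reaction energy is the more negative or less positive one; each free energy is that of ideal gases at 1 atm and 298.15 K; one molecule ends as two in both reactions: translation and rotation are gained at the cost of vibration, a gain of entropy that the free energy counts and the electronic energy does not. In electronic energy, 44.4 kcal/mol is computed as the reaction energy of the 4-chlorophenyl member, 42.2 kcal/mol as that of the 4-nitrophenyl member; the difference comes to 2.2 kcal/mol, and the lower value belongs to the 4-nitrophenyl member. In free energy the 4-chlorophenyl member shows a reaction energy of 28.0 kcal/mol, the 4-nitrophenyl member one of 25.3 kcal/mol: a difference of 2.7 kcal/mol, and the 4-nitrophenyl member lies lower. The 4-nitrophenyl member's reaction energy less the 4-chlorophenyl member's equals the energy of an exchange on paper, in which the 4-nitrophenyl member's reaction runs forwards and the 4-chlorophenyl member's backwards. The 4-chlorophenyl member's reaction energy shifts by -16.4 kcal/mol between electronic energy and free energy; the 4-nitrophenyl member's shifts by -16.9 kcal/mol; the difference reads -2.2 kcal/mol in electronic energy and -2.7 kcal/mol in free energy and so changes by 0.5 kcal/mol. For this class the count runs over 86 pairs, which draw on 41 reactions: this change of the kind of energy shifts a reaction energy by 16.4 kcal/mol and the difference within a pair by 0.3 kcal/mol, median sizes; in eight pairs out of ten the difference changes by at most 0.7 kcal/mol; a lower member can be named in electronic energy in 49 pairs: in free energy the same member is lower in 44, the other in none, and the call is too close in 5; that count includes this pair. Looking ahead to the next pair of this class, take the difference in free energy to be its value in electronic energy: within 0.7 kcal/mol of that value eight times out of ten; the lower member stays the lower in 44 of 49 pairs that can be ranked; single reaction energies are shifted at least twice as much, 16.4 kcal/mol against 0.3 kcal/mol in the median; the 0.7 kcal/mol reflects how the differences scatter, not how accurate the harmonic treatment is. The rule, applied to this pair, misses by 0.5 kcal/mol, within the 0.7 kcal/mol allowed; the ranking is the same both times: the 4-nitrophenyl member lies lower in electronic energy and in free energy.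

How often such an estimate holds was counted on some computed cases of the class; for further cases it may hold less often.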